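`C/[N:4]=[N+:6](\C)[N-:7]C(=O)C(F)(F)F.Cl[C:9]#[CH:1]>>C[N:4]1[N:6](C)[N:7](C(=O)C(F)(F)F)[CH:1]=[C:9]1Cl`

`CC[N-:7]/[N+:6](C)=[N:4]/C.Cl[C:9]#[CH:1]>>CC[N:7]1[N:6](C)[N:4](C)[C:9](Cl)=[CH:1]1`

The two reactions drawn here belong to one class: read from left to right, each is a 1,3-dipolar cycloaddition of an azimine to an alkyne.

One change between the two drawings: the group on N7 of the azimine. The trifluoroacetyl member has a carbonyl carbon on N7, with a trifluoromethyl group on that carbon; the ethyl member has a methylene carbon there, with a methyl group on it. Everything else is shared. The azimine is a chain of three nitrogens: N4 carries a methyl group and a double bond to N6, N6 carries a methyl group and the formal positive charge, and N7 carries the formal negative charge. The partner in both reactions is chloroethyne, with chlorine on C9, hydrogen on C1 and a triple bond C9-C1. Two bonds form, N4-C9 and N7-C1, and no bond breaks. N4-N6 drops to a single bond. C9-C1 is drawn double in the product. The changed group sits directly on a reacting atom: N7 is the atom that takes the new bond to C1. The products are neutral five-membered rings of N4, N6, N7, C1 and C9, with chlorine on C9, hydrogen on C1, methyl groups on N4 and N6, and the varied group on N7.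

Either member's barrier starts from the separated molecules; electronic energy and the gas phase apply to every barrier here; gaps of 1.0 kcal/mol or less are left uncalled; one set of geometries, from B3LYP-D3(BJ)/def2-SVP, serves both levels.

The barriers at B3LYP-D3(BJ)/def2-SVP are 6.3 kcal/mol for the trifluoroacetyl member and 12.1 kcal/mol for the ethyl member: the two lie 5.8 kcal/mol apart, and the trifluoroacetyl member has the lower barrier.

For the trifluoroacetyl member the barrier at ωB97M-V/def2-TZVP is 12.5 kcal/mol, for the ethyl member it is 16.6 kcal/mol; the trifluoroacetyl member's is the lower by 4.1 kcal/mol.

With the change of level the trifluoroacetyl member's barrier moves by +6.2 kcal/mol and the ethyl member's by +4.5 kcal/mol: the gap (the ethyl member's barrier less the trifluoroacetyl member's) goes from +5.8 kcal/mol to +4.1 kcal/mol and so moves by 1.7 kcal/mol.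

With 354 pairs of 297 reactions of this class counted, a barrier's move has a median size of 6.0 kcal/mol, a gap's move one of 0.5 kcal/mol, and eight of ten gaps move by no more than 1.6 kcal/mol; 213 of the pairs have a gap that is called at B3LYP-D3(BJ)/def2-SVP: at ωB97M-V/def2-TZVP the order is kept in 187 of these, turned round in 1 and too close to call in 25; this pair is among those counted.

Should a further pair of this class come up, the gap at ωB97M-V/def2-TZVP is usually found within 1.6 kcal/mol of the gap at B3LYP-D3(BJ)/def2-SVP; a single barrier is another matter: its median move, 6.0 kcal/mol, is at least twice the gap's, 0.5 kcal/mol; these numbers are on the change of level alone, not on how true either level is.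

The gap of this pair moves by 1.7 kcal/mol, which lies beyond the 1.6 kcal/mol that covers eight cases of ten; the trifluoroacetyl member has the lower barrier at B3LYP-D3(BJ)/def2-SVP and at ωB97M-V/def2-TZVP alike: the order holds.

How often such an estimate holds was counted on some computed cases of the class; for further cases it may hold less often.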